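`O=c1[nH][n:1][cH:5][nH]1`

The bond to make is N1-H5 and the bond to break is C5-H5, as drawn in `O=c1[nH][n:1][cH:5][nH]1>>O=c1[nH][nH:1][c-:5][nH+]1`. A class here gathers steps in which the same bonds change; in this step a hydrogen-nitrogen bond forms and a carbon-hydrogen bond breaks; its fellow members are steps that start from one molecule, from two public data sets, recomputed here. The class takes in which changing bonds share an atom and leaves out all else in a structure; in size the members go up to 9 non-hydrogen atoms.

The reactant is a neutral five-membered ring of three nitrogens and two carbons. One ring carbon is a carbonyl carbon, and it lies between two nitrogens that each carry a hydrogen. The remaining two ring positions are the reacting atoms. N1 carries no hydrogen and is bonded to C5 on one side and to one of those two nitrogens on the other. C5 carries H5 as its sole substituent, and its second ring neighbour is the other of those two nitrogens. N1 and C5 are directly bonded, so H5 passes between two adjacent ring atoms, and H5 is the atom that the two changing bonds share. A single molecule goes in and a single molecule comes out. In the product, N1 bears the former H5, while C5 bears no hydrogen and has a formal negative charge. The ring nitrogen next to C5 has a formal positive charge and keeps its hydrogen, and the two formal charges leave the molecule neutral overall.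

Counted from the minimum at the reactant end of the path: electronic energies, gas phase, geometries from B3LYP-D3(BJ)/def2-SVP throughout. This step's barrier is 67.3 kcal/mol at M06-2X/def2-TZVP and 66.0 kcal/mol at ωB97M-V/def2-TZVP: it moves by -1.3 kcal/mol. Over 223 steps of the class, computed alike, that change has a median of -1.2 kcal/mol; its middle eight tenths run from -2.5 kcal/mol to 0.0 kcal/mol: this step lies inside that span. The class's median move, -1.2 kcal/mol, is smaller than the allowance, so it is the allowance that counts; take the barrier at M06-2X/def2-TZVP of a next step computed alike and add the median of its class; the barrier at ωB97M-V/def2-TZVP should lie within 1.3 kcal/mol of that: of the steps counted, eight of ten or more bear that out. Taken as it is, this step's barrier at M06-2X/def2-TZVP misses the one at ωB97M-V/def2-TZVP by 1.3 kcal/mol; once the median is added the distance is 0.1 kcal/mol (the sum: 66.1 kcal/mol): within the allowance. The 223 steps counted include this step.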